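`C(N1CCN(CC1)c1c(F)cc2c(=O)c(C(=O)O)[cH:1][n:7]([c:6]2[cH:4]1)-[c:5]1[cH:2]cc(c[c:3]1[F:8])F)C`

The part that moves is the single bond N7-C5, the axis joining a fused ring system to a pendant benzene ring.

`C(N1CCN(CC1)c1c(F)cc2c(=O)c(C(=O)O)[cH:1][n:7]([c:6]2[cH:4]1)-[c:5]1[cH:2]cc(c[c:3]1[F:8])F)C`

On the fused side, N7 is a ring nitrogen bonded to C1 and C6. Its ring carries a ketone and a carboxylic acid, and it shares an edge with a benzene ring that bears a fluorine and an ethylpiperazine group. H4 sits on the ring carbon beside C6. On the pendant side, C5 is bonded to C2 and C3, and a further fluorine stands opposite C5.

The motion is a biaryl-type turn through the plane. Next to the axis, C6 belongs to a fused ring, C1 bears a hydrogen, C3 bears a fluorine and C2 bears a hydrogen. The source of both energies and geometries is OrbMol v2, which is a neural network potential.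

The drawing leaves several matters open. How far do the ring planes turn away from each other at rest, and how far do they come together at the saddle? Which contacts tighten during the passage, and how tight do they get? Does the angle at N7 open, and does the axis stretch? What does the passage cost, and do the two ends lie level?

The angle between the two ring planes is about 90° in the first minimum, 13° in the transition structure and about 80° in the second minimum. Going through the plane brings C6 past C2 and C1 past C3. At the saddle point the torsion angle C6-N7-C5-C3 comes to 158°. Where C6 passes C2, H4···H2 closes to 1.85 Å at the saddle. Where C1 passes C3, the nearest approach is H1···F8 at 2.08 Å. The potential imitates ωB97M-V in def2-TZVPD. At the transition state the angle C6-N7-C5 comes to 123°; it is 121° in the first minimum and 121° in the second minimum. N7-C5 stays at 1.43 Å throughout.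

The zero is the starting minimum, with gas-phase electronic energy. The passage demands a climb of 18.9 kcal/mol to the saddle point. One initial conformer lies behind the barrier. End minus start comes to 0.0 kcal/mol, and the two count as level. A second flat form, C6 beside C3, was left out.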